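`C[S:7]C.Fc1ccc([C:8](=[O:3])[O:4][OH:9])cc1`

Let us look at the board before anything else. S7 carries two methyl groups. O9 carries H9 and is bonded to O4, and O4 sits on C8. C8 also bears the doubly bonded O3 and a benzene ring whose fluorine stands para to C8. We write the whole step out: `C[S:7]C.Fc1ccc([C:8](=[O:3])[O:4][OH:9])cc1>>C[S:7](C)=[O:9].Fc1ccc([C:8]([OH:3])=[O:4])cc1`.

The step drawn here, read from left to right, is an oxidation of a sulfide or thiophene at sulfur by a peracid.

The drawing tells us what must change. S7-O9 forms and H9-O3 forms, while O9-H9 and O9-O4 break. Within the acid fragment, O4-C8 rises to a double bond and C8-O3 drops to a single bond.

How high should this climb be? The forecaster judged the sulfur a soft nucleophile that should attack O9 readily. It reasoned that the two methyl groups would donate electron density. The forecaster thought the para-fluorine should make the leaving fragment slightly better and the barrier a little lower. The forecaster assumed that O9-O4 would be a weak bond, and it reasoned that the shift of H9 would avoid charge separation. The forecaster reasoned that trading the weak oxygen-oxygen bond for a strong sulfur-oxygen bond should make the step exothermic.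

Now we need energies. The level is ωB97M-V/def2-TZVP//B3LYP-D3(BJ)/def2-SVP in the gas phase and the energies are given in electronic energy, unless something else is named; a barrier is counted from the separated molecules. For the saddle point the calculation gives a 13.2 kcal/mol barrier in electronic energy above the separated molecules at ωB97M-V/def2-TZVP//B3LYP-D3(BJ)/def2-SVP in the gas phase. The blind forecast of 15.0 kcal/mol for the barrier in electronic energy above the separated molecules at ωB97M-V/def2-TZVP//B3LYP-D3(BJ)/def2-SVP in the gas phase lies 1.8 kcal/mol over the calculated value and counts as a hit.

From where do we count? Beside the separated molecules stands a second starting point, the minimum at the reactant end of the path. Here we read an 18.8 kcal/mol barrier in electronic energy above the complex of the two partners at ωB97M-V/def2-TZVP//B3LYP-D3(BJ)/def2-SVP in the gas phase. We can also set the two starting points side by side on the method that produced the geometries. Counted from the complex of the two partners the barrier in electronic energy at B3LYP-D3(BJ)/def2-SVP in the gas phase is 8.7 kcal/mol higher than counted from the separated molecules. Keep basis-set superposition in mind: with a double-zeta basis, partners that sit close use each other's basis functions, so the complex and the saddle point both come out a few kcal/mol too low relative to the separated molecules.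

Now we hold the geometries still and change the method. On the geometries optimised at B3LYP-D3(BJ)/def2-SVP, the saddle point's and those of the minima on both sides, the barrier in electronic energy above the separated molecules in the gas phase comes to 3.4 kcal/mol at B3LYP-D3(BJ)/def2-SVP, 7.1 kcal/mol at B3LYP/6-31G(d), 7.0 kcal/mol at PBE0-D3(BJ)/def2-TZVP and 13.2 kcal/mol at ωB97M-V/def2-TZVP. Written as a shift, set against B3LYP-D3(BJ)/def2-SVP, B3LYP/6-31G(d)//B3LYP-D3(BJ)/def2-SVP raises the barrier, counted from the separated molecules, by 3.7 kcal/mol, both in electronic energy in the gas phase. Likewise, set against B3LYP-D3(BJ)/def2-SVP, PBE0-D3(BJ)/def2-TZVP//B3LYP-D3(BJ)/def2-SVP raises the barrier, counted from the separated molecules, by 3.6 kcal/mol, both in electronic energy in the gas phase.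

Last comes the surrounding medium. Going from the gas phase to a conductor-like polarizable continuum model of acetonitrile at B3LYP-D3(BJ)/def2-SVP, in electronic energy, lowers the barrier, counted from the separated molecules, by 3.1 kcal/mol. We keep that solvent and take its second model. Going from the gas phase to the SMD (solvation model based on density) continuum model of acetonitrile at B3LYP-D3(BJ)/def2-SVP, in electronic energy, lowers the barrier, counted from the separated molecules, by 1.7 kcal/mol. Then we turn to the other solvent. Going from the gas phase to a conductor-like polarizable continuum model of toluene at B3LYP-D3(BJ)/def2-SVP, in electronic energy, lowers the barrier, counted from the separated molecules, by 1.5 kcal/mol. Its second model comes next. Going from the gas phase to the SMD (solvation model based on density) continuum model of toluene at B3LYP-D3(BJ)/def2-SVP, in electronic energy, moves the barrier, counted from the separated molecules, by 0.4 kcal/mol, which counts as about the same.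

Where does the step lead? The path has a reaction energy of -55.9 kcal/mol in electronic energy between the minima at the two ends of the path at ωB97M-V/def2-TZVP//B3LYP-D3(BJ)/def2-SVP in the gas phase. The same ends show a reaction energy of -45.8 kcal/mol in electronic energy between the minima at the two ends of the path at B3LYP-D3(BJ)/def2-SVP in the gas phase. The two sides show a reaction energy of -45.2 kcal/mol in electronic energy between the separate, relaxed molecules of the two sides at ωB97M-V/def2-TZVP//B3LYP-D3(BJ)/def2-SVP in the gas phase. The blind forecast of -50.0 kcal/mol for the reaction energy in electronic energy between the separate, relaxed molecules of the two sides at ωB97M-V/def2-TZVP//B3LYP-D3(BJ)/def2-SVP in the gas phase lies 4.8 kcal/mol under the calculated value.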